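Start with what is drawn. The alkene `[CH2:2]=[C:9](CC)C(=O)OC` has a bare methylene end, C2, and an inner carbon, C9, that carries both an ethyl group and a methyl ester group. The oxidant is the peracid `C[C:5](=[O:6])[O:8][OH:1]`: its acetyl carbon C5 bears the carbonyl oxygen O6 and the peroxide oxygen O8, and O8 is joined to the outer oxygen O1, which holds the hydrogen H1. The products are the epoxide `CC[C@@:9]1(C(=O)OC)[CH2:2][O:1]1`, a three-membered ring, and acetic acid `C[C:5](=[O:8])[OH:6]`. To get there, C2-O1 forms and C9-O1 forms, so that O1 bridges the old double bond. O1-O8 breaks and O1-H1 breaks, while H1-O6 forms on the other oxygen of the acid. C2-C9 and C5-O6 drop to single bonds, and C5-O8 rises to a double bond. The transition state studied here has the ester carbonyl group s-trans to the reacting double bond.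

What would one expect from these structures alone? The forecaster reasoned that the ester group next to the double bond pulls electron density away, and that the ethyl group could not make up for it. It reasoned that such an alkene should be a poor partner for the outer oxygen of the peracid, so the barrier should lie toward the top of the range for this kind of oxygen transfer. The forecaster argued that the oxygen-oxygen bond would have to stretch before the outer oxygen could be taken up by the alkene, and that the move of the hydrogen to the carbonyl oxygen would trail it. Because the alkene seemed sluggish, the forecaster expected a late transition state. It pictured no intermediate on the way, so the whole change should run in one stage.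

Now to the computed path, taken from the reactant end to the product end. A word on conventions: energies are given in electronic energy at B3LYP-D3(BJ)/def2-SVP in the gas phase, unless something else is named, and a barrier is counted from the complex of the two partners, and the bond orders are of Wiberg's kind, in the IAO basis.

The place to look at is the top of the path, with an eye on where O1 stands between the two carbons and O8, and on which oxygen holds H1. There, at 38% of the stretch of the path in which the bonds change the electronic energy at B3LYP-D3(BJ)/def2-SVP in the gas phase is 22.4 kcal/mol above the complex of the two partners, with C2-O1 at 1.95 Å (bond order 0.39), C9-O1 at 2.16 Å (0.25), H1-O6 at 1.61 Å (0.16), O1-H1 at 1.02 Å (0.70), O1-O8 at 1.85 Å (0.50). The climb itself comes out as a barrier of 22.4 kcal/mol in electronic energy above the complex of the two partners at B3LYP-D3(BJ)/def2-SVP in the gas phase. On the same geometry, the second method gives a barrier of 32.0 kcal/mol in electronic energy above the complex of the two partners at ωB97M-V/def2-TZVP//B3LYP-D3(BJ)/def2-SVP in the gas phase. On the height: the blind forecast of 18.0 kcal/mol for the barrier in electronic energy above the complex of the two partners at B3LYP-D3(BJ)/def2-SVP in the gas phase came out 4.4 kcal/mol too low.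

Where on the way does this summit stand? The blind forecast that the transition state would be late does not hold: judged by how far the bond changes have come, the transition state is early.

The next thing to ask is how the hydrogen stands relative to the heavy atoms. At the summit, O1-O8 is further along than H1-O6 at the transition state, and H1-O6 and O1-H1 are about equally far along at the transition state. For the two bonds to hydrogen, along the path H1-O6 and O1-H1 change together. Turning to the sequence of the peroxide bond and the hydrogen shift: the blind forecast that O1-O8 would change before H1-O6 along the path holds: along the path O1-O8 changes before H1-O6.

As for the number of stages, the forecast that the path would run in one stage holds: along the path the bonds change in one stage.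

What remains is the product end, where the questions are whether the ring is closed at both carbons and which oxygen now holds H1. Here at 97% of the stretch of the path in which the bonds change the electronic energy at B3LYP-D3(BJ)/def2-SVP in the gas phase is 26.5 kcal/mol below the complex of the two partners, with C2-O1 at 1.42 Å (bond order 0.94), C9-O1 at 1.66 Å (0.78), H1-O6 at 1.00 Å (0.71), O1-H1 at 1.63 Å (0.14), O1-O8 at 2.35 Å (0.02).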